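A five-membered ring comes apart into two neutral fragments. That was the forecaster's first thought, and I start there too. I write the reaction down: `C[c:9]1[o:4][n:1][c:3](N)[c:7]1N>>[NH2+]=[C-:3][N:1]=[O:4].C[C:9]#[C:7]N`.

I read the ring. O4 is bonded to N1 and to C9. C3 is bonded to N1 and to C7. C3 carries an amino group. C7 carries another. C9 carries the methyl group. Two ring bonds go. C3-C7 breaks. C9-O4 breaks. What remains is a three-atom unit of C3, N1 and O4, namely `[NH2+]=[C-]N=O`, and a two-carbon unit of C7 and C9, namely `C[C:9]#[C:7]N`. C9-C7 is drawn as a triple bond in the second fragment.

Now the forecast. The forecaster reasoned that the stabilization of the ring would be destroyed. It reasoned that two sigma bonds would be traded for pi bonds in two open-chain fragments. The three-atom fragment should be poorly stabilized, the forecaster thought, with a carbene-like carbon. The step should therefore be strongly uphill. The forecaster argued that the amino group on C3 would ease the cost of the carbon-carbon cleavage somewhat. From the uphill course it expected a late transition state. Both breaking bonds should stand beyond ordinary bonding distance there. The carbon-oxygen distance was expected to be the longer of the two. The barrier was expected to be high.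

I turn to the calculation, geometry before energy. I begin at the intact ring. The calculation gives C3-C7 measuring 1.44 Å at the reactant end of the path and C9-O4 measuring 1.35 Å. At the saddle point it gives lengths of 2.33 Å for C3-C7 and 2.46 Å for C9-O4 at the transition state.

How much bonding is left there? A convention is needed for that: charges are IAO charges and bond orders are Wiberg bond orders in the IAO basis, at B3LYP-D3(BJ)/def2-SVP. By the calculation, the bond order of C3-C7 at the transition state, 0.18, and that of C9-O4, 0.14, are about the same. As for progress, the two breaking bonds have made 86% of their change in bond order on average at the transition state. The alkyne end is next. The calculation gives a bond order of 2.48 for C9-C7. For the three-atom unit it gives a bond order of 2.03 for C3-N1 and a bond order of 1.41 for O4-N1. I check the oxygen as well. The calculation assigns a charge of -0.18 e on O4 at the reactant end of the path and a charge of -0.35 e on O4 at the transition state. On the course of the path, the path has a single stage.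

Now the energies. The convention: unless something else is named, an energy here is an electronic energy at ωB97M-V/def2-TZVP on geometries from B3LYP-D3(BJ)/def2-SVP in the gas phase, and a barrier is counted from the minimum at the reactant end of the path. The calculation gives a reaction energy of 87.5 kcal/mol in electronic energy between the minima at the two ends of the path at ωB97M-V/def2-TZVP//B3LYP-D3(BJ)/def2-SVP in the gas phase. How high is the climb? By the calculation, on this one geometry the barrier in electronic energy above the minimum at the reactant end of the path in the gas phase comes to 96.0 kcal/mol at B3LYP-D3(BJ)/def2-SVP, 102.6 kcal/mol at M06-2X/def2-TZVP and 105.4 kcal/mol at ωB97M-V/def2-TZVP.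

Now I go through the guesses, one at a time. On the carbon-carbon distance: the blind forecast of 2.05 Å for C3-C7 at the transition state came out 0.28 Å too short. On the carbon-oxygen distance: the forecast of 2.30 Å for C9-O4 came out 0.16 Å too short. On the position of the saddle point: the blind forecast that the transition state would be late holds: the transition state is late. On the height: the blind forecast of 68.0 kcal/mol for the barrier in electronic energy above the minimum at the reactant end of the path at ωB97M-V/def2-TZVP//B3LYP-D3(BJ)/def2-SVP in the gas phase came out 37.4 kcal/mol too low.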